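On the board we have `C[N-:4][N+:6]#[C:8]C1CCCC1.FC(F)(F)[N:1]=[CH2:9]>>C[N:4]1[N:6]=[C:8](C2CCCC2)[N:1](C(F)(F)F)[CH2:9]1`, and two bonds have to be made, C8-N1 and N4-C9, while every link already drawn stays at least as a single bond. The step drawn here, read from left to right, is a 1,3-dipolar cycloaddition of a nitrile imine to an imine. Partner A is `C[N-:4][N+:6]#[C:8]C1CCCC1`, which bears N4, N6 and C8, and partner B is `[CH2:9]=[N:1]C(F)(F)F`, which bears N1 and C9.

Let us go through the drawing atom by atom. N4 carries a methyl group and is drawn with a minus sign. N6, bonded to it, is drawn with a plus sign and is tied to C8 by a triple bond. C8 carries the cyclopentyl ring. On the other molecule, N1 carries the trifluoromethyl group, and C9 is a methylene end, doubly bonded to N1. Reading across to the right side, C8-N6 is drawn double, N1-C9 drops to a single bond, and N4-N6 is drawn single on both sides. The product is a five-membered ring with the cyclopentyl ring hanging from it.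

That leaves us with plain questions. How long are the two new contacts at the saddle point, how high is the climb to reach it, and where does the path end?

At the saddle point the optimised structure has C8-N1 at 2.44 Å and N4-C9 at 2.14 Å at the transition state. The finished ring has a C8-N1 distance of 1.43 Å at the product end of the path and an N4-C9 distance of 1.46 Å.

Lengths are one view of the electrons' business, and we want a second measure beside them. The bond orders are of Wiberg's kind, in the IAO basis and the charges are IAO charges. The saddle point carries a C8-N1 bond order of 0.15 at the transition state and an N4-C9 bond order of 0.33. C8-N1 has covered 11% of the way to its product bond order, and N4-C9 has covered 24% of the way to its product bond order. On average the two forming bonds stand at 18% of their change in bond order, and the transition state is early.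

What about the bonds already in place? Here the structure has a C8-N6 bond order of 2.22 at the transition state, an N1-C9 bond order of 1.60 and an N4-N6 bond order of 1.35.

Which way does charge move between the two molecules? Partner A has given up 0.23 e of charge at the transition state, and partner B has taken up 0.23 e of charge at the transition state.

Now for the climb. The level is B3LYP-D3(BJ)/def2-SVP in the gas phase, the energies are given in electronic energy and a barrier is counted from the complex of the two partners, unless something else is named. For this step the calculation gives a barrier that comes to 1.4 kcal/mol in electronic energy above the complex of the two partners at B3LYP-D3(BJ)/def2-SVP in the gas phase. What does a continuum medium do to this number? The barrier, counted from the complex of the two partners, moves by 0.2 kcal/mol on the way from the gas phase into the SMD (solvation model based on density) continuum model of acetonitrile, at B3LYP-D3(BJ)/def2-SVP, in electronic energy: the two values count as about the same.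

Where does the step end? The path closes with a -55.5 kcal/mol reaction energy in electronic energy between the minima at the two ends of the path at B3LYP-D3(BJ)/def2-SVP in the gas phase.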